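`COC(=O)[C:3]1=[CH:2][CH:8]=[CH:1]C1.C[CH:7]=[O:5]>>COC(=O)[C@:3]12C[C@H:1]([CH:8]=[CH:2]1)[C@H:7](C)[O:5]2`

`COC(=O)[C:3]1=[CH:2][CH:8]=[CH:1]C1.FC(F)(F)[CH:7]=[O:5]>>COC(=O)[C@@:3]12C[C@@H:1]([CH:8]=[CH:2]1)[C@@H:7](C(F)(F)F)[O:5]2`

As drawn, from left to right, either reaction is a hetero-Diels-Alder reaction of a diene with a heterodienophile.

Same in the methyl member and the trifluoromethyl member: the diene, a five-membered carbon ring with double bonds between C2 and C3 and between C1 and C8, and an unlabelled methylene carbon linking C1 to C3. C3 also carries an ester group. The partner in each member is an aldehyde, with C7 doubly bonded to O5 and one hydrogen on C7.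

In both members two bonds form: C1-C7 forms between a diene end and the aldehyde carbon, and C3-O5 forms between the other diene end and the aldehyde oxygen. As drawn, C7-O5 drops to a single bond, C1-C8 drops to a single bond, C2-C3 drops to a single bond, and C8-C2 rises to a double bond. No bond is drawn as breaking.

The one change between the members is the group on C7: a methyl group in the methyl member, a trifluoromethyl group in the trifluoromethyl member. It sits directly on a reacting atom, one that gains a bond.

Each product is a bridged bicycle with C1 and C3 as bridgeheads. Three bridges join them: the methylene carbon, the pair C8 and C2 with their double bond, and the pair C7 and O5. The new six-membered ring runs C1, C8, C2, C3, O5, C7. The ester group stays on C3, and the varied group stays on C7, between C1 and O5.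

A gap is called only where it is larger than 1.0 kcal/mol; both members' barriers are counted from the separated molecules; the kind of energy and the medium stay the same throughout: electronic energy, in the gas phase; the geometries come from B3LYP-D3(BJ)/def2-SVP for both levels.

The barriers at B3LYP-D3(BJ)/def2-SVP are 21.0 kcal/mol for the methyl member and 9.5 kcal/mol for the trifluoromethyl member; the gap is 11.5 kcal/mol, and the lower barrier is the trifluoromethyl member's.

The methyl member comes to a barrier of 25.0 kcal/mol at B3LYP-D3(BJ)/def2-TZVP, the trifluoromethyl member to one of 14.5 kcal/mol, a gap of 10.5 kcal/mol with the trifluoromethyl member as the lower.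

Between B3LYP-D3(BJ)/def2-SVP and B3LYP-D3(BJ)/def2-TZVP the two barriers move by +4.0 kcal/mol (the methyl member) and +5.0 kcal/mol (the trifluoromethyl member); taken as the trifluoromethyl member's barrier less the methyl member's, the gap is -11.5 kcal/mol at B3LYP-D3(BJ)/def2-SVP and -10.5 kcal/mol at B3LYP-D3(BJ)/def2-TZVP, a move of 1.0 kcal/mol.

Across 509 counted pairs of 516 reactions in this class, the sizes of the moves have these medians: 3.8 kcal/mol for a barrier, 0.3 kcal/mol for a gap; for eight of ten gaps the move is 0.9 kcal/mol or less; where the gap is called at B3LYP-D3(BJ)/def2-SVP, in 357 pairs, the order holds at B3LYP-D3(BJ)/def2-TZVP in 334, turns in 1 and is too close to call in 22; this pair is one of those counted.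

With a further pair of the class in view, the estimate of the gap at B3LYP-D3(BJ)/def2-TZVP is the gap at B3LYP-D3(BJ)/def2-SVP, to within 0.9 kcal/mol in eight cases of ten; against a gap's 0.3 kcal/mol, a barrier's own median move is 3.8 kcal/mol: twice as much or more; how true either level is lies outside these numbers.

This pair's own move of the gap, 1.0 kcal/mol, lies beyond the 0.9 kcal/mol that covers eight cases of ten; and the order stands: the lower barrier is the trifluoromethyl member's at B3LYP-D3(BJ)/def2-SVP and at B3LYP-D3(BJ)/def2-TZVP.

How often such an estimate holds was counted on some computed cases of the class; for further cases it may hold less often.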